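Look at what sits on the reacting atoms in `C=[C:7]=[CH:2][C:6](C)(O)[CH:5]=O>>C=[C:7]([CH:5]=O)/[CH:2]=[C:6](/C)O`. The class of this step gathers steps that start from one molecule, drawn from two public data sets and recomputed at one level, in each of which, as here, a carbon-carbon bond forms, a carbon-carbon bond breaks, a carbon-carbon single bond becomes a double bond and a carbon-carbon double bond becomes a single bond. Membership goes by the changing bonds and by which of them share an atom, not by what else the molecule bears; the largest member has 10 non-hydrogen atoms. The starting molecule joins an allene and an aldehyde through one carbon, C6. C6 has no hydrogen: it bears a methyl group, a hydroxyl group, the formyl carbon C5 and the allene carbon C2. C2 carries one hydrogen and a double bond to C7, the central carbon of the allene. C7 has no hydrogen; its second double bond runs to a methylene end. C5 carries one hydrogen and a double bond to oxygen. The product is an isomer of the starting molecule, and the formyl group changes its carbon. C6-C5 breaks and C7-C5 forms. In the same step C7-C2 drops to a single bond and C6-C2 rises to a double bond. At the saddle point C7, C2, C6 and C5 form a ring of four atoms. What is new in the product is an enol: C6 now bears the methyl group and the hydroxyl group on a double bond to C2, and C7 bears the formyl group along with C2 and its methylene end. Measured from the minimum at the reactant end of the path, the two barriers share one level, B3LYP-D3(BJ)/def2-SVP in the gas phase, which also gave geometries and harmonic frequencies; in this class one molecule passes through the saddle point. At absolute zero the vibrations still hold energy, the zero-point energy; its change up to the saddle point corrects the electronic barrier. With zero-point energy the barrier of this step reads 50.6 kcal/mol, in electronic energy 51.5 kcal/mol: they differ by the correction, -0.9 kcal/mol. In the 812 steps counted for this class the median correction is -2.6 kcal/mol, four in five from -3.5 kcal/mol to -1.4 kcal/mol; this step's correction lies over that range. With only the electronic barrier of a further step in hand: take off 2.6 kcal/mol, keep 1.2 kcal/mol as margin; at least four of five counted steps lay inside. Here: 51.5 kcal/mol less 2.6 kcal/mol leaves 48.9 kcal/mol, against 50.6 kcal/mol computed: 1.7 kcal/mol apart, outside the margin.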